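Let us put the step on the board and read it from left to right: `C[C:2](=[CH2:7])[O:3][CH2:9]/[CH:4]=[CH:6]/Cc1ccccc1>>C[C:2]([CH2:7][C@@H:6](Cc1ccccc1)[CH:4]=[CH2:9])=[O:3]`. As drawn, from left to right, this step is a Claisen-type [3,3]-sigmatropic rearrangement of an allyl vinyl or allyl aryl ether, sulfide or amine. The forecaster pictured C7, C2, O3, C9, C4 and C6 as a cycle that would reorganize in one motion.

We trace those atoms on the drawing. O3 stands between C2 and C9. C2 carries a methyl group and is double-bonded to C7. C9 is joined to C4, C4 is double-bonded to C6, and C6 carries the benzyl group. On the right-hand side C7-C6 forms, O3-C9 breaks and C2-O3 rises to a double bond. There too C9-C4 rises to a double bond, while C7-C2 and C4-C6 each drop to a single bond.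

The forecaster reasoned that the methyl group on C2 would help carry positive character as O3-C9 loosened, and that it should bring the barrier down relative to a vinyl ether without that methyl group. The forecaster thought the benzyl group on C6 would encourage a transition state with O3-C9 stretched and C7-C6 still long. To the forecaster, the new carbon-oxygen double bond would make the step exothermic and would pull the transition state toward the reactant side. The forecaster argued that the cyclic reorganization would still keep both bonds partly developed. The forecaster concluded that the transition state would be central. The forecaster guessed one figure for the barrier and one for each of the distances C7-C6 and O3-C9.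

Now we leave that reasoning and turn to the calculation. At the saddle point the reacting atoms form a ring of six atoms in the chair shape. The calculation finds a single imaginary frequency of 448i cm-1 there. O3-C9 makes up 55% of the stretching of the two forming and breaking bonds in the imaginary mode, and C7-C6 makes up 45% of the stretching of the two forming and breaking bonds in the imaginary mode.

We begin with the bond that breaks, which has O3-C9 at 1.43 Å at the reactant end of the path and O3-C9 at 1.92 Å at the transition state. The forecast of 1.92 Å for O3-C9 turned out exactly right, which counts as a hit. Beside that we write the bond that forms, with C7-C6 at 1.54 Å at the product end of the path and C7-C6 at 2.35 Å at the transition state. The forecast of 2.25 Å for C7-C6 turned out 0.10 Å too short, which counts as a hit.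

Now the height of the climb. We fix our terms on the board: unless something else is named, barriers are counted from the reactant at its lowest located minimum and given in electronic energy, in the gas phase, at PBE0-D3(BJ)/def2-TZVP//B3LYP-D3(BJ)/def2-SVP. For this step the calculation gives a barrier that comes to 28.8 kcal/mol in electronic energy above the reactant at its lowest located minimum at PBE0-D3(BJ)/def2-TZVP//B3LYP-D3(BJ)/def2-SVP in the gas phase. The blind forecast of 27.0 kcal/mol for the barrier in electronic energy above the reactant at its lowest located minimum at PBE0-D3(BJ)/def2-TZVP//B3LYP-D3(BJ)/def2-SVP in the gas phase turned out 1.8 kcal/mol too low, which counts as a hit. Across the whole step we then have a -18.3 kcal/mol reaction energy in electronic energy between the reactant and the product, each at its lowest located minimum at PBE0-D3(BJ)/def2-TZVP//B3LYP-D3(BJ)/def2-SVP in the gas phase.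

How far has each bond come at the saddle point? We need a scale on the board: by bond order is meant the Wiberg bond order in the IAO basis, by charge the IAO charge, at B3LYP-D3(BJ)/def2-SVP. The bond that forms and the bond that breaks carry a bond order of 0.31 for C7-C6 at the transition state and a bond order of 0.44 for O3-C9. Around the ring we write a bond order of 1.36 for C2-O3 and a bond order of 1.40 for C9-C4, and beside them a bond order of 1.48 for C7-C2 and a bond order of 1.50 for C4-C6. C7-C6 has covered 32% of the way to its product bond order, and O3-C9 has covered 53% of the way to its product bond order. On average the two forming and breaking bonds stand at 43% of their change in bond order. The blind forecast that the transition state would be central holds: the saddle point is central.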